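Start with what the forecaster could see, and what it could not. It had the drawn reactant `C=CCSC(=C)c1ccccn1`, the drawn product `C=CCCC(=S)c1ccccn1`, and the list of bonds that change. It had no energy, no length and no bond order from any calculation.

What do the drawings alone tell you? Read the labelled reaction: `c1ccc([C:2]([S:6][CH2:5][CH:4]=[CH2:9])=[CH2:7])nc1>>c1ccc([C:2](=[S:6])[CH2:7][CH2:9][CH:4]=[CH2:5])nc1`. C7-C9 forms and S6-C5 breaks. C2-S6 rises to a double bond, and so does C5-C4. C7-C2 drops to a single bond, and so does C4-C9. The reacting atoms C7, C2, S6, C5, C4 and C9 form a ring of six atoms at the transition state, and the shape asked about is the boat.

How did the forecaster get from there to a barrier? The forecaster reasoned that the bond from sulfur to carbon is long and weak, so that stretching it should cost less than in the oxygen analogue. It thought that the new thiocarbonyl group would pay back less than a carbonyl group would, so the step should release only a small amount of energy. The forecaster judged that the pyridyl group on C2 would stabilise both ends alike and should change the barrier only slightly. It expected the boat to lie somewhat above a chair, and that went into its guess for the barrier.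

And the geometry? The forecaster expected the sulfur bond to be stretched clearly beyond its normal length at the saddle point. It expected the new carbon-carbon bond to be the tighter contact of the two. With so small a driving force, the forecaster reasoned that nothing would pull the transition state toward either end, so it should be balanced and lie midway.

Now turn to the calculation, and take the geometry before any energy. The optimised saddle point has a single imaginary frequency of 378i cm-1, and the path runs in one stage. Where does the forming bond stand? The structure shows C7-C9 measuring 2.21 Å at the transition state; the forecast of 2.20 Å for C7-C9 was 0.01 Å too short, which counts as a hit. Then the breaking bond: from S6-C5 measuring 1.85 Å at the reactant end of the path, you arrive at S6-C5 measuring 2.41 Å at the transition state. On this length, the forecast of 2.45 Å for S6-C5 was 0.04 Å too long, which counts as a hit.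

How far have the bonds come? One convention is needed here: the charges are IAO charges and the bond orders are of Wiberg's kind, in the IAO basis, at B3LYP-D3(BJ)/def2-SVP. By that count, C7-C9 stands at 39% of its change in bond order at the transition state, and S6-C5 stands at 56% of its change in bond order. On average the two forming and breaking bonds stand at 47% of their change in bond order. As to where the saddle point lies, the blind forecast that the transition state would be central holds: the saddle point is central.

Finally the height. Keep in mind that barriers are counted from the minimum at the reactant end of the path; unless something else is named they are given in electronic energy, in the gas phase, at ωB97X-D/def2-TZVP//B3LYP-D3(BJ)/def2-SVP. What comes out of the calculation is a 28.4 kcal/mol barrier in electronic energy above the minimum at the reactant end of the path at ωB97X-D/def2-TZVP//B3LYP-D3(BJ)/def2-SVP in the gas phase. The blind forecast of 29.0 kcal/mol for the barrier in electronic energy above the minimum at the reactant end of the path at ωB97X-D/def2-TZVP//B3LYP-D3(BJ)/def2-SVP in the gas phase was 0.6 kcal/mol too high, which counts as a hit.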